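`C[N+:10](=[CH2:1])[CH-:4]/[CH:8]=[C:5](/c1ccccc1)[CH3:2]`

A: Start with the atoms around H2. It sits on C2, the methyl carbon on C5, and C5 also bears the phenyl group. C5 is joined to C8, C8 to C4, and C4 to N10. N10 bears a methyl group and the methylene carbon C1, with a formal plus charge on N10 and a formal minus charge on C4.

B: So C2 and C1 are the two ends of a chain of six atoms: C2, C5, C8, C4, N10, C1. Draw the step.

A: As drawn, the reaction is `C[N+:10](=[CH2:1])[CH-:4]/[CH:8]=[C:5](/c1ccccc1)[CH3:2]>>C[N:10]([CH3:1])/[CH:4]=[CH:8]\[C:5](c1ccccc1)=[CH2:2]`.

B: On the right, C4 and N10 carry no formal charge. C1 ends as the second methyl group on N10, and C2 as the methylene carbon on C5. The phenyl group stays on C5, and the methyl group on N10 stays too. Which bonds does that take?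

A: H2-C2 breaks and H2-C1 forms. Along the chain, C2-C5 rises to a double bond, C5-C8 drops to a single bond, C8-C4 rises to a double bond, and N10-C1 drops to a single bond.

B: And the name of the step?

A: The step drawn here, read from left to right, is a [1,6] shift of hydrogen from a methyl group, cis to the dipole on the far carbon of the vinyl group, to the methylene end of a vinyl azomethine ylide, giving an N-methyl-1-aminodiene. From here on, the level is B3LYP-D3(BJ)/def2-SVP in the gas phase, the energies are given in electronic energy and a barrier is counted from the minimum at the reactant end of the path, unless something else is named. The charges are IAO charges and the bond orders are of Wiberg's kind, in the IAO basis.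

B: Then take the path from the reactant end. Where does the transition state lie?

A: The transition state lies at 40% of the stretch of the path in which the bonds change.

B: How do H2-C1 and H2-C2 stand there?

A: The point at 40% of the stretch of the path in which the bonds change has an electronic energy at B3LYP-D3(BJ)/def2-SVP in the gas phase of 3.2 kcal/mol above the minimum at the reactant end of the path, with 1.51 Å for H2-C1 (bond order 0.35), 1.28 Å for H2-C2 (0.58).

B: How high is the barrier?

A: The calculation finds a 3.2 kcal/mol barrier above the minimum at the reactant end of the path, in electronic energy at B3LYP-D3(BJ)/def2-SVP in the gas phase, and next to it stands a 5.2 kcal/mol barrier above the minimum at the reactant end of the path, in electronic energy at ωB97M-V/def2-TZVP//B3LYP-D3(BJ)/def2-SVP in the gas phase.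

B: How far have H2-C1 and H2-C2 changed at that saddle point, counted by bond order?

A: The two forming and breaking bonds have made 34% of their change in bond order at the transition state, on average: by that measure (under 40% early, over 60% late) it is early; where it lies on the way, in per cent of the stretch, is another measure. The path has a single stage.

B: And on the other side of the saddle point, what do H2-C1 and H2-C2 show?

A: The point at 95% of the stretch of the path in which the bonds change has an electronic energy at B3LYP-D3(BJ)/def2-SVP in the gas phase of 15.2 kcal/mol below the minimum at the reactant end of the path, with 1.11 Å for H2-C1 (bond order 0.88), 1.94 Å for H2-C2 (0.06). From the point at 95% of that stretch the energy has 5.4 kcal/mol yet to fall to the minimum at the product end of the path. The step has a reaction energy that comes to -20.6 kcal/mol between the minima at the two ends of the path, in electronic energy at B3LYP-D3(BJ)/def2-SVP in the gas phase.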